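What sits on the reacting atoms as drawn in `N#Cc1ccc([C:1]#[N+:4][S-:2])cc1.CS[CH:5]=[CH2:7]>>CS[C@@H:5]1[S:2][N:4]=[C:1](c2ccc(C#N)cc2)[CH2:7]1`? On the left, C1 carries a benzene ring with a cyano group para to C1, and it is triply bonded to N4. N4 bears a formal plus charge and is joined to S2, which bears a formal minus charge and has no other neighbour. In the second molecule, `[CH2:7]=[CH:5]SC`, C5 carries a methylthio group and one hydrogen, and it is double bonded to C7, a methylene end.

The step drawn here, read from left to right, is a 1,3-dipolar cycloaddition of a nitrile sulfide to an alkene.

What stands on the right? The product `CS[C@H:5]1[CH2:7][C:1](c2ccc(C#N)cc2)=[N:4][S:2]1` is one neutral molecule with no formal charges. Its ring has five members, in the order C1, N4, S2, C5, C7.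

What surrounds the reacting atoms there? C1 has three neighbours: N4, C7 and a carbon of the benzene ring. C5 has two sulfur neighbours, S2 and the sulfur of the methylthio group, besides C7 and one hydrogen, and it is drawn with one configuration. C7 lies between C1 and C5 and carries two hydrogens.

Which bonds are new? Two bonds form: C1-C7 joins the nitrile carbon to the methylene end, and S2-C5 joins the terminal sulfur to the substituted alkene carbon.

Which bonds are gone? No pair of atoms bonded on the left is parted on the right. C7-C5 drops to a single bond. C1-N4, triple on the left, is drawn double on the right.

Each reaction energy is taken between the separate, relaxed molecules of the two sides; the two levels differ in how the energy is computed, not in the structures: the geometries are those of B3LYP-D3(BJ)/def2-SVP; the energies are electronic, in the gas phase. This step's reaction energy is -47.9 kcal/mol at B3LYP-D3(BJ)/def2-SVP and -44.1 kcal/mol at B3LYP-D3(BJ)/def2-TZVP, a shift of +3.8 kcal/mol. Among the 792 steps counted for this class, the median shift is +3.6 kcal/mol, with eight of ten between +2.7 kcal/mol and +4.7 kcal/mol; this step, one of those counted, lies inside that span. Given a further step of the class, its reaction energy at B3LYP-D3(BJ)/def2-SVP plus 3.6 kcal/mol stands for the one at B3LYP-D3(BJ)/def2-TZVP, give or take 1.1 kcal/mol (how far that span reaches from its median); what the margin covers is the shift's spread among the counted steps, not the error of either level. Worked on this step, -47.9 kcal/mol plus 3.6 kcal/mol makes -44.3 kcal/mol, where B3LYP-D3(BJ)/def2-TZVP gives -44.1 kcal/mol, 0.2 kcal/mol away, inside the margin. On the same geometries the more reliable ωB97M-V/def2-TZVP gives this step a reaction energy of -55.5 kcal/mol.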